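Look at the two molecules before anything else. The first is `Cl[C:5](=[CH2:3])[CH:9]=[O:4]`. Its four reacting atoms run in a chain: the methylene carbon C3, then C5, then C9, then O4. C5 carries the chlorine atom, C9 carries one hydrogen, and O4 is the oxygen of the aldehyde group. The second molecule is `C1[CH:6]=[CH:2]1`, a ring of three carbons. C6 and C2 share its double bond, and the third carbon is a methylene group joined to both of them.

What has to happen for the two to become `Cl[C:5]1=[CH:9][O:4][C@H:2]2C[C@H:6]2[CH2:3]1`? The whole change is written as `Cl[C:5](=[CH2:3])[CH:9]=[O:4].C1[CH:6]=[CH:2]1>>Cl[C:5]1=[CH:9][O:4][C@H:2]2C[C@H:6]2[CH2:3]1`. C3-C6 forms and O4-C2 forms. C3-C5 drops to a single bond, C9-O4 drops to a single bond, C6-C2 drops to a single bond, and C5-C9 rises to a double bond. The small ring stays intact and ends up fused to the new ring that holds the oxygen.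

Where is the fork, then? You will find it in the shape of the transition state alone. The bonds that change are the same on both paths, and the six reacting atoms form a ring each time. One path goes by the name exo, the other by the name endo, and both arrive at the same product structure.

What would you say with nothing but the drawings at hand? A forecaster who saw only the structures reasoned that the small ring has no unsaturated group to offer a further contact in the endo shape. It thought that only weak attractive contacts of the methylene hydrogens with the four-atom chain could remain to help the endo shape. The forecaster judged that the chain would put up little against such an approach. The forecaster expected that the endo path would have the lower barrier, and it expected the gap to be a matter of weak contacts only.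

Now you need energies, and a convention for them: barriers are counted from the separated molecules; unless something else is named they are given in electronic energy, in the gas phase, at ωB97M-V/def2-TZVP//B3LYP-D3(BJ)/def2-SVP. On the question of which barrier lies where, the blind forecast that the endo path would have the lower barrier holds: the barrier in electronic energy above the separated molecules at ωB97M-V/def2-TZVP//B3LYP-D3(BJ)/def2-SVP in the gas phase on the exo path, 14.9 kcal/mol, is higher than that on the endo path, 10.9 kcal/mol. The size of the gap is a separate matter: the blind forecast of 1.2 kcal/mol for the gap by which the endo path would lie below the other, both barriers taken in electronic energy above the separated molecules at ωB97M-V/def2-TZVP//B3LYP-D3(BJ)/def2-SVP in the gas phase, came out 2.8 kcal/mol too small.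

Put the two barriers side by side and you have the verdict of the calculation. The barrier in electronic energy above the separated molecules at ωB97M-V/def2-TZVP//B3LYP-D3(BJ)/def2-SVP in the gas phase of the endo path lies 4.0 kcal/mol below that of the exo path. Accordingly, the endo path is favoured over the exo path, of the paths computed.

Does the product side tell the paths apart? Both end in the same structure, and the reaction energy in electronic energy between the separate, relaxed molecules of the two sides at ωB97M-V/def2-TZVP//B3LYP-D3(BJ)/def2-SVP in the gas phase on the exo path, -56.7 kcal/mol, and that on the endo path, -56.7 kcal/mol, are about the same.

What do the two transition states look like? One word on terms: by bond order is meant the Wiberg bond order in the IAO basis, by charge the IAO charge, at B3LYP-D3(BJ)/def2-SVP. As to their place along the way, the transition state is early in both paths. Then ask which of the two new bonds has come further. In the optimised structures, at the exo transition state, O4-C2 is less advanced than C3-C6, and at the endo transition state, C3-C6 is further along than O4-C2. A long list of features is shared: the two paths are about the same in the C3-C6 distance, the O4-C2 distance, the charge on O4, the charge on C6 and the charge on C2, all at the transition state. The methylene end of the chain is the one reacting atom left to inspect, and there the calculation finds -0.21 e on C3 at the exo transition state and -0.23 e on C3 at the endo transition state.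

How do the barriers look at the level of the geometries themselves? There, the barrier in electronic energy above the separated molecules at B3LYP-D3(BJ)/def2-SVP in the gas phase on the exo path, 8.3 kcal/mol, is higher than that on the endo path, 4.6 kcal/mol.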